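Read as drawn, the reaction `CC(=O)[C@@H:3]1[CH:1]=[CH:7][CH2:4][N:5]=[N:2]1>>CC(=O)/[CH:3]=[CH:1]/[CH:7]=[CH2:4].[N:5]#[N:2]` places an acetyl group on C3, directly beside the ring nitrogen N2, and only hydrogen on C4, directly beside the ring nitrogen N5. As drawn, from left to right, this step is a retro-Diels-Alder loss of dinitrogen from a 3,6-dihydropyridazine to a diene.

The reactant `CC(=O)[C@@H:3]1[CH:1]=[CH:7][CH2:4][N:5]=[N:2]1` is a six-membered ring of four carbons and two nitrogens, running C3, C1, C7, C4, N5, N2 and closing back on C3. Two double bonds stand in this ring: C1-C7 between two carbons and N5-N2 between the two nitrogens. C3 is bonded to C1 and N2 and carries one hydrogen and the acetyl group, and it is the one stereocentre drawn. C4 is a methylene carbon bonded to C7 and N5. C1 and C7 carry one hydrogen each and stand between C3 and C4. Neither nitrogen carries any substituent beyond its two ring bonds.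

Two bonds break, C3-N2 and C4-N5, and these are the two carbon-nitrogen bonds of the ring, so the ring opens and the two nitrogens leave as one molecule. In the same step, C3-C1 rises to a double bond, C7-C4 rises to a double bond and C1-C7 drops to a single bond. N5-N2 rises to a triple bond. The carbon-oxygen double bond of the acetyl group is drawn the same on both sides of the arrow, and C3 and C4 keep their hydrogens. In the transition state, the carbonyl of the acetyl group is s-cis to the forming C3-C1 double bond.

What is new in the products is the free dinitrogen `N#N` and the open chain `[CH2:4]=[CH:7]/[CH:1]=[CH:3]/C(C)=O`, in which C3 bears the acetyl group within an E double bond and C4 is a terminal methylene. The stereocentre at C3 is gone.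

B3LYP-D3(BJ)/def2-SVP for energies, geometries and harmonic frequencies alike, an ideal gas at 298.15 K and 1 atm; in this class one molecule passes through the saddle point, and barriers count from the reactant at its lowest located minimum. Added here are the changes in zero-point energy and thermal enthalpy and the entropy term, which is minus the temperature times the change in entropy. This reaction's barrier: 6.6 kcal/mol in electronic energy, 5.5 kcal/mol in free energy; the correction is -1.1 kcal/mol. Over 337 counted reactions of the class: a median of -1.9 kcal/mol, -2.3 kcal/mol to -1.3 kcal/mol for four in five; here it lies over that range. Among these reactions a correction of -1.9 kcal/mol brought the electronic barrier to the one in free energy, within a margin of 0.6 kcal/mol, in at least four cases in five. Here: 6.6 kcal/mol less 1.9 kcal/mol leaves 4.7 kcal/mol, against 5.5 kcal/mol computed: 0.8 kcal/mol apart, outside the margin.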